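How far along its path does the saddle point of the step `C=CC[N:4]=[N+:2]=[N-:9].C[C:1]#[C:3]c1ncco1>>C=CC[n:4]1[n:2][n:9][c:3](-c2ncco2)[c:1]1C` lie, and where does that stand among the steps of its class?

N4-C1 and N9-C3 are the bonds to make, and both new bonds run between the two molecules. N4, N2 and N9 make up the azide chain of one molecule, and C1 and C3 make up the triple bond of the other. As drawn, from left to right, this step is a 1,3-dipolar cycloaddition of an azide to an alkyne.

The azide is an allyl azide. Its chain of three nitrogen atoms runs from N4 through N2 to N9. As drawn, N2 is doubly bonded to both neighbours and carries the formal positive charge, while N9 carries the formal negative charge. N4 bears the allyl group, a methylene carbon joined to a vinyl end, and N9 bears no substituent. The alkyne is internal, with a substituent on each of its carbons. C1 bears a methyl group. C3 bears an oxazole ring, attached through the ring carbon that stands between the ring oxygen and the ring nitrogen. This ring of five atoms is drawn alike on both sides of the arrow, and so is the vinyl end of the allyl group.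

The drawing joins the nitrogen end that bears the allyl group to the carbon that bears the methyl group, and the bare nitrogen end to the carbon that bears the oxazole ring. In the product, a triazole ring of five atoms closes: N4 is bonded to N2 and C1, N2 to N9, N9 to C3, and C3 to C1. N4-N2, N2-N9 and C1-C3 stay between the same atoms and end up as bonds of the new ring, and none of them breaks. The allyl group stays on N4, the methyl group on C1 and the oxazole ring on C3, so the methyl-bearing carbon stands between the allyl-bearing nitrogen and the oxazole-bearing carbon.

At the saddle point the reacting atoms form a ring of five atoms. How far have N4-C1 and N9-C3 come at that point?

At B3LYP-D3(BJ)/def2-SVP in the gas phase: electronic energies, counted from the complex of the two partners; a bond's progress is the share made of its change in Wiberg bond order between the path's two ends. The barrier comes to 20.2 kcal/mol, the reaction energy to -71.3 kcal/mol. The saddle point in numbers: N4-C1 2.18 Å (bond order 0.27) and N9-C3 2.24 Å (bond order 0.27). At the saddle point the two forming bonds have come 21% of their way on the mean; its class, 204 steps computed alike, has a median of 22%, with eight of ten from 21% to 24%: this step lies at the lower edge of that span, within a point of its end. Halved at the median of their reaction energies, -66.6 kcal/mol, these steps show a median of 21% at the saddle points of the more downhill half and of 22% in the other half: within a point of each other: in this class the two halves do not part; this step is of the more downhill half. Its class beside two others computed alike, in the order of their median reaction energies; each gives that median and the median of how far the bonds have come at the saddle points: this step's class, 204 steps: -66.6 kcal/mol, 22%; a 1,3-dipolar cycloaddition of a diazo compound to a thiocarbonyl group, 64 steps: -21.1 kcal/mol, 32%; a loss of dihydrogen from a five-membered ring (a 1,4-elimination across the ring), 189 steps: +10.5 kcal/mol, 47%. A next step of this step's class has 2 points to allow for around the class's median: eight of ten or more of its steps keep within that.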